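Student: What changes, bond by bond, when this diazo compound meets this nitro-substituted alkene?

Tutor: Begin with the groups drawn on and next to the reacting atoms in the step itself: `[CH2:6]=[N+:9]=[N-:4].C/[CH:2]=[CH:3]/[N+](=O)[O-]>>C[C@@H:2]1[CH2:6][N:9]=[N:4][C@H:3]1[N+](=O)[O-]`.

The step drawn here, read from left to right, is a 1,3-dipolar cycloaddition of a diazo compound to an alkene.

The diazo compound is a chain of three atoms. C6 bears two hydrogens and no other substituent, and it is doubly bonded to N9. N9 carries a formal positive charge, and N4, at the end of the chain, carries a formal negative charge. In the alkene, C2 bears a methyl group and one hydrogen, while C3 bears a nitro group and one hydrogen. The C2-C3 double bond is drawn trans, with the methyl and nitro groups on opposite sides. The nitro group is attached to C3 through its nitrogen, which has a formal positive charge, and one of its two oxygens has a formal negative charge.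

Now take the changes. Two bonds form, and each joins an end of the diazo chain to an alkene carbon. C6-C2 forms between the methylene carbon and the carbon bearing the methyl group. N4-C3 forms between the terminal nitrogen and the carbon bearing the nitro group. C6-N9 drops to a single bond, and C2-C3 drops to a single bond. N9-N4 is drawn double on each side of the arrow. No atom leaves: all the atoms of both molecules stand in the product.

What is new in the product is a five-membered ring of C2, C6, N9, N4 and C3. C6 is now a methylene group between C2 and N9, N9 and N4 carry no formal charges, and C2 and C3 are drawn as stereocentres, still bearing the methyl and nitro groups.

Counted from the separated molecules; in this class two molecules meet at the saddle point; all at B3LYP-D3(BJ)/def2-SVP in the gas phase, the geometries and harmonic frequencies too. The energy that vibrations keep at absolute zero, the zero-point energy, differs between starting point and saddle point: that difference is added. The barrier goes from 7.1 kcal/mol in electronic energy to 9.3 kcal/mol with zero-point energy: by +2.2 kcal/mol. 641 reactions counted for the class: a median correction of +1.6 kcal/mol, four in five between +1.2 kcal/mol and +2.0 kcal/mol. For a further reaction of the class: its electronic barrier plus 1.6 kcal/mol, margin 0.4 kcal/mol: enough in at least four of five counted reactions. 7.1 kcal/mol plus 1.6 kcal/mol makes 8.7 kcal/mol; computed: 9.3 kcal/mol; the gap, 0.6 kcal/mol, lies outside the margin.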